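A: What happens when the cyclohexyl radical meets this substrate, and how large is the barrier?

B: Begin with the drawing: `C(=O)([C@@H](NC([CH:5]=[CH2:2])=O)CCC(N)=O)O.C1[CH:8]CCCC1>>NC(=O)CC[C@H](NC([CH:5][CH2:2][CH:8]1CCCCC1)=O)C(O)=O`. On the left, C5 carries a carbonyl group, and C2, joined to C5 by a double bond, is the methylene end with only hydrogens on it. The nitrogen on that carbonyl group leads to a carbon bearing a carboxylic acid group and a chain that closes in a second amide group. The cyclohexyl radical is a ring of six carbons. Its C8 bears the unpaired electron.

What happens here is an attack of a carbon radical at the methylene end of an alkene that bears a carbonyl group.

Compare the two sides of the drawing. The new bond C2-C8 forms, and C2-C5 drops to a single bond. In the product, the unpaired electron sits on C5, beside the carbonyl group.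

Two questions open up. How far apart are the reacting carbons at the saddle point, and how much has the double bond stretched there? The computed structure has C2-C8 measuring 2.32 Å at the saddle, with C2-C5 of length 1.35 Å at the saddle point. For comparison, the double bond of the reactants shows C2-C5 of length 1.32 Å at the reactant end of the path. On the other side stand C2-C8 measuring 1.55 Å in the path's last minimum and C2-C5 measuring 1.48 Å at the end of the path.

Now, how high is the climb? For the energies, the zero is the two partners' complex, with gas-phase electronic energy. OrbMol v2 (a neural network potential) provided both geometries and energies. This addition has a barrier of 3.6 kcal/mol. The start is one located arrangement of the partners, in one conformer, which need not be the lowest.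

And where does the step finish? The calculation puts it at a reaction energy of -27.4 kcal/mol from start to end of the path. The potential imitates ωB97M-V/def2-TZVPD.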